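`C[Se@@:8]([CH2:9][C:3]([N+](=O)[O-])=[CH2:7])=[O:4]`

A ring of five atoms, Se8, C9, C3, C7 and O4, is where the bonds change in `C[Se@@:8]([CH2:9][C:3]([N+](=O)[O-])=[CH2:7])=[O:4]>>C[Se:8][O:4][CH2:7][C:3]([N+](=O)[O-])=[CH2:9]`. The reactant is a selenoxide: Se8 bears a methyl group, the doubly bonded oxygen O4 and the methylene carbon C9. C9 is joined to C3, the middle carbon of a three-carbon chain that ends in the methylene carbon C7, and a double bond joins C3 to C7. The nitro group stands on C3, next to both ends of the chain. Oxygen O4 reaches the far end of this chain: the C7-O4 bond forms and the C9-Se8 bond breaks. C3-C9 rises to a double bond, and C7-C3 and Se8-O4 each drop to a single bond. In the product, O4 links C7 to Se8, C9 is a terminal methylene carbon, and Se8 bears only O4 and the methyl group.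

33 reactions that we have computed ourselves make up a card (the numbers of one class's reactions, counted together) of this reaction's class: each is, as drawn, a [2,3]-sigmatropic rearrangement of an allylic sulfoxide or selenoxide (the Mislow-Evans type); without exception they start from allyl methyl selenoxide, or an allyl methyl selenoxide with a group on the middle carbon or an (E) group on the far end carbon of the allyl part. A barrier counts from the minimum at the reactant end of the path; all energies are electronic, at ωB97M-V/def2-TZVP//B3LYP-D3(BJ)/def2-SVP in the gas phase. Eight of ten barriers of the card lie between 14.9 kcal/mol and 19.0 kcal/mol; the median is 16.5 kcal/mol. With each member left out in turn, the median of the others misses its barrier by 1.3 kcal/mol on the mean and comes within two kcal/mol for 82% of them. For this reaction, left out of the count, the card says 16.6 kcal/mol. This reaction's calculated barrier is 11.8 kcal/mol. This barrier lies under the lower end of the span in which eight of ten of the card's barriers lie. The estimate missed by 4.8 kcal/mol, too high; that is larger than the card's mean error of 1.3 kcal/mol. At the saddle point, C7-O4: between 2.06 Å and 2.15 Å in eight of ten of the card's reactions, 2.12 Å by the card's estimate, 2.00 Å in the calculation; C9-Se8: between 2.42 Å and 2.60 Å in eight of ten of the card's reactions, 2.51 Å by the card's estimate, 2.31 Å in the calculation.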